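In `F[C:1]F.C[C:7](C)=[CH:8]C1CC1>>C[C:7]1(C)[C:1](F)(F)[C@@H:8]1C1CC1`, C1 carries two fluorine atoms and nothing else, C7 carries two methyl groups, and C8 carries one hydrogen and a cyclopropyl group. C7 and C8 are the two ends of the one carbon-carbon double bond on the left. The step drawn here, read from left to right, is an addition of a singlet carbene to an alkene (cyclopropanation). Partner A is `F[C:1]F`, which bears C1, and partner B is `C[C:7](C)=[CH:8]C1CC1`, which bears C7 and C8. C1 is bonded to neither C7 nor C8 on the left and to both on the right, so C1-C7 and C1-C8 are the new bonds, and C7-C8 drops to a single bond. The two ends of the double bond carry different groups. Does that difference appear in the two new bonds at the transition state? Which partner gives electrons, and what does it cost to bend each one into shape?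

The saddle point carries a single imaginary frequency of 353i cm-1, and the two new bonds show lengths of 2.52 Å for C1-C7 and 1.96 Å for C1-C8 at the transition state. The closed ring has C1-C7 measuring 1.49 Å at the product end of the path and C1-C8 measuring 1.49 Å. Bond orders are Wiberg bond orders in the IAO basis and charges are IAO charges, at B3LYP-D3(BJ)/def2-SVP. How far have the bonds changed at the saddle point? The optimised structure has a C1-C7 bond order of 0.33 at the transition state, a C1-C8 bond order of 0.46 and a C7-C8 bond order of 1.42. The two forming bonds have made 38% of their change in bond order on average. The saddle point is early, and the path runs in one stage.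

Now the flow of electrons between the partners. Partner B has given up 0.21 e of charge at the transition state, and partner A has taken up 0.21 e of charge at the transition state. On the orbital side, the gap from the HOMO of partner B to the LUMO of partner A at B3LYP-D3(BJ)/def2-SVP, 3.6 eV, is smaller than the gap from the HOMO of partner A to the LUMO of partner B at B3LYP-D3(BJ)/def2-SVP, 8.9 eV. Unless something else is named, barriers are counted from the complex of the two partners and given in electronic energy, in the gas phase, at ωB97M-V/def2-TZVP//B3LYP-D3(BJ)/def2-SVP. What is the price of reaching this geometry? For the cost of bending each partner, the electronic distortion energy of partner A at B3LYP-D3(BJ)/def2-SVP in the gas phase, 1.8 kcal/mol, is smaller than that of partner B, 7.3 kcal/mol. Set beside these costs stands an electronic interaction energy of -10.5 kcal/mol between the two distorted partners at the transition state at B3LYP-D3(BJ)/def2-SVP in the gas phase. How high is the barrier, and where does the step end? The calculation gives a 10.0 kcal/mol barrier in electronic energy above the complex of the two partners at ωB97M-V/def2-TZVP//B3LYP-D3(BJ)/def2-SVP in the gas phase. The step ends with a reaction energy of -45.4 kcal/mol in electronic energy between the minima at the two ends of the path at ωB97M-V/def2-TZVP//B3LYP-D3(BJ)/def2-SVP in the gas phase.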